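Let us start where the forecaster started, at the whiteboard, with the structures and nothing else. It could see the two molecules, the bonds that change, the level, the medium and the question asked. What it could not see is any number of the calculation. We put the reaction on the board: `CO[C:1]([CH:2]=[CH2:7])=[CH2:8].COC(=O)[C:3](Br)=[CH2:4]>>COC(=O)[C@@:3]1(Br)[CH2:8][C:1](OC)=[CH:2][CH2:7][CH2:4]1`. As drawn, from left to right, this step is a Diels-Alder reaction. Partner A is `[CH2:7]=[CH:2][C:1](=[CH2:8])OC`, which bears C1, C2, C7 and C8, and partner B is `[CH2:4]=[C:3](Br)C(=O)OC`, which bears C3 and C4.

Let us stay with the drawing for a moment. C1 carries the methoxy group, and C8 and C7 are the two ends of the chain C8, C1, C2, C7. C3 carries both the bromine and the ester group, and C4 is a bare methylene end. In the product C7 is joined to C4 and C8 to C3, so two bonds form and a six-membered ring closes. C2-C1 rises to a double bond. C7-C2, C1-C8 and C4-C3 each drop to a single bond.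

Now we follow the forecaster through the drawing. The forecaster reasoned that the methoxy group would push electron density toward C8. It reasoned that the ester group would make C4 the electrophilic end. The forecaster concluded that C8 bonding to C3 would join the electronically mismatched ends. The forecaster expected this path to sit somewhat above the best alternative, and it reasoned that the barrier should still suit a donor diene meeting an activated dienophile.

The forecaster then turned to the geometry. The forecaster reasoned that C3 should resist the approach of C8 on its way to becoming a quaternary carbon. It expected C7-C4 to form more readily between its two methylene carbons. The forecaster expected both forming bonds to be long at the transition state, with C8-C3 the longer. The forecaster reasoned that bond formation should begin while both partners were still far from their product geometries, so it expected an early transition state.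

We leave all of that on the left of the board and turn to the calculation. The path runs in one stage, and the transition state carries a single imaginary frequency of 503i cm-1.

How long are the two forming bonds there? In the calculation the transition state has a C7-C4 distance of 2.03 Å at the transition state. The forecast of 2.15 Å for C7-C4 came out 0.12 Å too long, which counts as a hit. For the bond at C3, the optimised structure has a C8-C3 distance of 2.48 Å. The forecast of 2.60 Å for C8-C3 came out 0.12 Å too long, which counts as a hit. Setting the two distances side by side, C8-C3 at the transition state, 2.48 Å, is longer than C7-C4, 2.03 Å. The ring then closes with a C7-C4 distance of 1.54 Å at the product end of the path and a C8-C3 distance of 1.54 Å.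

What does the step cost? Barriers are counted from the separated molecules; unless something else is named they are given in electronic energy, in the gas phase, at B3LYP-D3(BJ)/def2-TZVP//B3LYP-D3(BJ)/def2-SVP. We begin with what each molecule pays in shape. Partner A comes to the transition state with an electronic distortion energy of partner A of 19.7 kcal/mol at B3LYP-D3(BJ)/def2-SVP in the gas phase. Partner B comes with an electronic distortion energy of partner B of 11.9 kcal/mol at B3LYP-D3(BJ)/def2-SVP in the gas phase. Set against these stands an electronic interaction energy of -20.3 kcal/mol between the two distorted partners at the transition state at B3LYP-D3(BJ)/def2-SVP in the gas phase.

Now the climb itself, in two figures. One figure for it is an 11.2 kcal/mol barrier in electronic energy above the separated molecules at B3LYP-D3(BJ)/def2-SVP in the gas phase. The figure we carry across the board is a 15.1 kcal/mol barrier in electronic energy above the separated molecules at B3LYP-D3(BJ)/def2-TZVP//B3LYP-D3(BJ)/def2-SVP in the gas phase. On that number, the blind forecast of 17.0 kcal/mol for the barrier in electronic energy above the separated molecules at B3LYP-D3(BJ)/def2-TZVP//B3LYP-D3(BJ)/def2-SVP in the gas phase came out 1.9 kcal/mol too high, which counts as a hit. Over the whole step the calculation arrives at a reaction energy of -42.2 kcal/mol in electronic energy between the separate, relaxed molecules of the two sides at B3LYP-D3(BJ)/def2-TZVP//B3LYP-D3(BJ)/def2-SVP in the gas phase.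

The frontier orbitals come next. The gap from the HOMO of partner B to the LUMO of partner A at B3LYP-D3(BJ)/def2-SVP, 6.4 eV, is larger than the gap from the HOMO of partner A to the LUMO of partner B at B3LYP-D3(BJ)/def2-SVP, 4.3 eV.

That leaves the electrons and the bonds at the transition state. By bond order is meant the Wiberg bond order in the IAO basis, by charge the IAO charge, at B3LYP-D3(BJ)/def2-SVP. Looking across the two molecules, partner A has given up 0.14 e of charge at the transition state, and partner B has taken up 0.14 e of charge at the transition state. The forming bonds show a bond order of 0.48 for C7-C4 at the transition state and a bond order of 0.25 for C8-C3. Along the chain of partner A we find a bond order of 1.29 for C2-C1, a bond order of 1.45 for C7-C2 and a bond order of 1.48 for C1-C8. The double bond of partner B stands at a bond order of 1.42 for C4-C3. C7-C4 has covered 48% of the way to its product bond order, and C8-C3 has covered 25% of the way to its product bond order. On average the two forming bonds stand at 36% of their change in bond order. Last on the board goes a synchronicity of 0.68 at the transition state. The blind forecast that the transition state would be early holds: this is an early transition state. On the same geometries the more reliable ωB97M-V/def2-TZVP gives this step a barrier of 18.7 kcal/mol and a reaction energy of -50.2 kcal/mol.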